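Study note, keep for later. The forecaster saw the structures, the bonds that change, the level, the medium and what was asked, and it saw no number of the calculation. The reaction as drawn: `C1[C@H](c2cc[cH:9][cH:7][c:1]2[N+]([O-])=O)C(=C(N(C=1)c1ccccc1)C)C(OCC)=O.[CH3:4]>>c1c(cccc1)N1C=C[C@@H](C(=C1C)C(=O)OCC)C1=CC=[CH:9][C@@H:7]([CH3:4])[C:1]1[N+]([O-])=O`.

The change drawn is an addition of a small carbon radical to a ring carbon of a six-membered aromatic ring.

C4 is the carbon of the methyl radical. C7 is a ring carbon that bears hydrogen, and its ring neighbours are C9 and C1, with the nitro group on C1. In the product the new C7-C4 bond forms. C7-C1 and C9-C7 each drop to a single bond, and the drawing puts the unpaired electron on C1.

The forecaster reasoned that the nitro group would matter most. Addition next to that group should place spin on C1, where the nitro group could delocalise it. The forecaster thought that the electron-poor ring would also lower the acceptor orbital. It judged the methyl radical to be close to neutral in polarity, with slight nucleophilic character. That should reduce the barrier relative to an unsubstituted ring. The forecaster reasoned that joining two species into one would cost translational and rotational entropy, and that this cost would come on top of the electronic barrier.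

For the geometry, the forecaster argued from an exothermic addition and a reactive radical. The transition state should be early on those grounds, with C7 only slightly pyramidalised. The forecaster inferred that the forming bond would remain long. Stabilisation from the nitro group should stretch it a little beyond the case of an unactivated ring.

The neural network potential OrbMol v2 provided both geometries and energies. On to the calculation: barriers start from the separated molecules, in gas-phase free energy (low modes after Grimme, at 298 K and 1 atm).

The step has a barrier that comes to 18.8 kcal/mol. The blind guess of 16.0 kcal/mol for the barrier turned out 2.8 kcal/mol too low. On the energy of the whole step, the computation returns a reaction energy that comes to -5.1 kcal/mol between the separated, relaxed molecules of both sides. The barrier belongs to one initial conformer.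

Now the geometry, with the two ring bonds at C7. The optimised structures give C7-C1 at 1.39 Å at the path's reactant end and C9-C7 at 1.38 Å at the start of the path. Next come C7-C1 at 1.41 Å at the transition state and C9-C7 at 1.41 Å at the saddle. Then come C7-C1 at 1.50 Å at the path's product end and C9-C7 at 1.49 Å at the end of the path. For the new bond the calculation gives C7-C4 at 1.54 Å at the path's end. The remaining length to note is C7-C4 at 2.20 Å in the transition state. The forecast of 2.30 Å for C7-C4 was 0.10 Å too long. The potential was trained to match ωB97M-V with def2-TZVPD. The energy of the separated reactants was raised by four tenths of a kcal/mol, a correction fitted to DFT on related steps.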